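In `C[C:4]#[N+:1][S-:5].c1coc([CH:7]=[O:6])n1>>C[C:4]1=[N:1][S:5][O:6][C@H:7]1c1ncco1`, the bonds to be made are C4-C7 and S5-O6. The step drawn here, read from left to right, is a 1,3-dipolar cycloaddition of a nitrile sulfide to a carbonyl group. This way round is one of two ways in which these two partners could add; calculation alone does not settle which way such partners take in an experiment. The nitrile sulfide is an open chain: C4 carries a methyl group and is triple-bonded to N1, N1 bears a formal positive charge, and S5, at the end of the chain, bears a formal negative charge. The carbonyl partner is an aldehyde: C7 carries one hydrogen, is double-bonded to O6, and is attached to an oxazole ring at the ring carbon that stands between the ring oxygen and the ring nitrogen. The product side holds a single molecule with no formal charges, `C[C:4]1=[N:1][S:5][O:6][C@H:7]1c1ncco1`, whose five-membered ring runs through C4, N1, S5, O6 and C7. In that ring C4-N1 is drawn as a double bond and C7-O6 as a single bond. S5 has two single bonds, to N1 and to O6. C7 is a stereocentre, drawn as one configuration, and bears hydrogen, the oxazole ring, O6 and C4. Reaction energies are differences between the separate, relaxed molecules of the two sides; both levels are run on one set of geometries, from B3LYP-D3(BJ)/def2-SVP; all energies are electronic energies in the gas phase. For this step the calculation gives a reaction energy of -14.0 kcal/mol at B3LYP-D3(BJ)/def2-SVP and of -15.2 kcal/mol at B3LYP-D3(BJ)/def2-TZVP: a shift of -1.2 kcal/mol. Within the class, over 63 counted steps, the median shift is +2.9 kcal/mol, with eight of ten between +2.2 kcal/mol and +3.5 kcal/mol; this step is not among those counted; it lies under that span. For a further step in this class, the estimate of the reaction energy at B3LYP-D3(BJ)/def2-TZVP is the value at B3LYP-D3(BJ)/def2-SVP plus 2.9 kcal/mol, give or take 0.7 kcal/mol, that span's farthest reach from its median; that margin is on the change of level alone. Applied to this step, the rule turns -14.0 kcal/mol into -11.1 kcal/mol (plus 2.9 kcal/mol); the value computed at B3LYP-D3(BJ)/def2-TZVP is -15.2 kcal/mol, a gap of 4.1 kcal/mol, outside the margin. On the same geometries the more reliable ωB97M-V/def2-TZVP gives this step a reaction energy of -25.6 kcal/mol.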